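In the step `CC(C)[C:2](=O)[O:4]/[CH:6]=[CH:1]\[CH:9]=[N:8]\C>>CC(C)[C:2](=O)[N:8](C)/[CH:9]=[CH:1]\[CH:6]=[O:4]`, which molecules stand on the two sides, and which bonds change between which labelled atoms?

The step drawn here, read from left to right, is a 1,5-shift of an acyl group from oxygen to nitrogen.

N8-C2 has to be made and O4-C2 has to be broken. The reactant is a single open-chain molecule, an enol ester of isobutyric acid that also holds an imine. Its carbonyl carbon C2 carries an isopropyl group and is bonded to O4. O4 stands on C6, and C6 is doubly bonded to C1. C1 is singly bonded to C9, and C9 is doubly bonded to N8, which carries a methyl group. C6, C1 and C9 each bear one hydrogen. The product is again a single open-chain molecule, with an amide at one end and an aldehyde at the other. C2 passes from O4 to N8, and N8 then has three carbon neighbours: C2, C9 and the methyl carbon. O4 is now the carbonyl oxygen of the aldehyde at C6. C6-O4 rises to a double bond, and C1-C6 drops to a single bond. C9-C1 rises to a double bond, and N8-C9 drops to a single bond.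

A reaction energy is the difference between the reactant and the product, each at its lowest located minimum; electronic energies in the gas phase are used throughout; one set of geometries, optimised at B3LYP-D3(BJ)/def2-SVP, serves both levels.

From B3LYP/def2-SVP to B3LYP-D3(BJ)/def2-SVP this step's reaction energy goes from -3.7 kcal/mol to -7.4 kcal/mol; that is a shift of -3.7 kcal/mol.

Among the 156 steps counted for this class, the median shift is -2.9 kcal/mol and eight of ten fall between -5.6 kcal/mol and -1.0 kcal/mol; among those counted, this step lies inside that span.

For a further step in this class, the class's rule gives its reaction energy at B3LYP-D3(BJ)/def2-SVP as the one at B3LYP/def2-SVP less 2.9 kcal/mol, usually to within 2.7 kcal/mol, as far as that span reaches from the median; what the margin covers is the shift's spread among the counted steps, not the error of either level.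

For this step the rule yields -3.7 kcal/mol less 2.9 kcal/mol, that is -6.6 kcal/mol, against -7.4 kcal/mol at B3LYP-D3(BJ)/def2-SVP, 0.8 kcal/mol away, inside the margin.

How often such an estimate holds was counted on some computed cases of the class; for further cases it may hold less often.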